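`CNC(=O)[C@H:2]([CH3:7])[N+:6](C)(C)[O-:5]`

The bonds to be made and broken, H7-O5, H7-C7 and C2-N6, are read from the labelled structures `CNC(=O)[C@H:2]([CH3:7])[N+:6](C)(C)[O-:5]>>CNC(=O)[CH:2]=[CH2:7].C[N:6](C)[OH:5]`. The step drawn here, read from left to right, is a Cope elimination. The reactant is an amine oxide: N6 bears a formal positive charge and is bonded to two methyl groups, to C2 and to O5, which bears a formal negative charge. C2 is a stereocentre as drawn and holds one hydrogen, the carbonyl carbon of the methylamide group, N6 and the methyl carbon C7. H7 is one of the three hydrogens on C7. H7 passes from C7 to O5: H7-C7 breaks and H7-O5 forms. C2-N6 breaks, and neither N6 nor O5 bears a formal charge in the products. C7-C2 rises to a double bond. Two molecules stand on the right of the arrow. One is the acrylamide `[CH2:7]=[CH:2]C(=O)NC`, in which C7 is a methylene end and C2 is no stereocentre. The other is the neutral hydroxylamine `C[N:6](C)[OH:5]`, with the former H7 on O5. No structure was relaxed in a solvent model: each such model acts on the gas-phase geometries as they are; as its zero a barrier has the reactant at its lowest located minimum; the level is B3LYP-D3(BJ)/def2-SVP throughout, and the kind of energy is electronic. The barrier of this step is 25.6 kcal/mol in a conductor-like polarizable continuum model of acetonitrile, 25.1 kcal/mol in the SMD (solvation model based on density) continuum model of acetonitrile, a shift of -0.5 kcal/mol with the change of model. Among the steps counted for the class, 64 in all, this change of model moves the barrier by -1.2 kcal/mol in the median; -1.6 kcal/mol to -0.8 kcal/mol covers eight of ten steps; this step, itself counted, lies above that span. Where a further step of this class comes in, take 1.2 kcal/mol off its barrier in the conductor-like model of acetonitrile to estimate the one in the SMD model of acetonitrile, plus or minus 0.4 kcal/mol, the farthest that the span runs from its median; the margin tells how well the one model's barrier can stand in for the other's, nothing on either model's accuracy. Carried out on this step, the rule gives 25.6 kcal/mol less 1.2 kcal/mol, that is 24.4 kcal/mol; the barrier computed in the SMD model of acetonitrile is 25.1 kcal/mol, and that leaves 0.7 kcal/mol, outside the margin; with nothing taken off the gap would be 0.5 kcal/mol: on this step the rule does worse than leaving the barrier as it is. On the same geometries the more reliable ωB97M-V/def2-TZVP puts this step's gas-phase barrier 9.1 kcal/mol higher than B3LYP-D3(BJ)/def2-SVP does.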